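Question: how high is the barrier of the step `[CH:1]#[N+:3][CH2-:6].c1ccc(C[CH:8]=[CH2:7])cc1>>c1ccc(C[C@H:8]2[CH:1]=[N:3][CH2:6][CH2:7]2)cc1` at each of three levels of theory, and how far apart do those levels put it?

On the first partner, C1 carries one hydrogen and a triple bond to N3, and N3 bears the formal positive charge. N3 is also bonded to C6, a methylene end with the formal negative charge. On the second partner, C7 is the terminal methylene end of the double bond. Its neighbour C8 carries one hydrogen and a methylene group that links it to a phenyl ring. Two bonds form, C1-C8 and C6-C7, while C1-N3 drops to a double bond and C8-C7 drops to a single bond. The product `[CH:1]1=[N:3][CH2:6][CH2:7][C@H:8]1Cc1ccccc1` holds a new five-membered ring, with a phenylmethyl group on C8.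

The step drawn here, read from left to right, is a 1,3-dipolar cycloaddition of a nitrile ylide to an alkene.

The saddle point and the minima on both sides were optimised at B3LYP-D3(BJ)/def2-SVP. The levels B3LYP/6-31G(d) and ωB97X-D/def2-TZVP are single points on those geometries. What does going from the geometry's own level to each of these two do to the barrier? Which way does each shift go, and how many kilocalories does it amount to? And what reaction energy does each level give?

Unless something else is named, an energy here is an electronic energy at B3LYP-D3(BJ)/def2-SVP in the gas phase and a barrier is counted from the separated molecules.

The first level to take is B3LYP/6-31G(d). Set against B3LYP-D3(BJ)/def2-SVP, B3LYP/6-31G(d)//B3LYP-D3(BJ)/def2-SVP raises the barrier, counted from the separated molecules, by 5.5 kcal/mol; both barriers are in electronic energy in the gas phase. The second is ωB97X-D/def2-TZVP. Set against B3LYP-D3(BJ)/def2-SVP, ωB97X-D/def2-TZVP//B3LYP-D3(BJ)/def2-SVP raises the barrier, counted from the separated molecules, by 4.0 kcal/mol; both barriers are in electronic energy in the gas phase.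

And the barriers themselves? Level after level on the same structures (the saddle point and the minima on both sides, from B3LYP-D3(BJ)/def2-SVP), the barrier in electronic energy above the separated molecules in the gas phase reads 4.4 kcal/mol at B3LYP-D3(BJ)/def2-SVP, 9.9 kcal/mol at B3LYP/6-31G(d) and 8.4 kcal/mol at ωB97X-D/def2-TZVP.

Now the step as a whole, from the two reactants to the ring. The geometry's own level gives a -70.6 kcal/mol reaction energy in electronic energy between the separate, relaxed molecules of the two sides at B3LYP-D3(BJ)/def2-SVP in the gas phase. Next comes a -69.3 kcal/mol reaction energy in electronic energy between the separate, relaxed molecules of the two sides at B3LYP/6-31G(d)//B3LYP-D3(BJ)/def2-SVP in the gas phase. The third of the levels gives a -75.6 kcal/mol reaction energy in electronic energy between the separate, relaxed molecules of the two sides at ωB97X-D/def2-TZVP//B3LYP-D3(BJ)/def2-SVP in the gas phase.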